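Let us start with the drawing and look at which groups sit on or next to the reacting atoms. Here is the difluoromethyl member as a reaction: `CC[N+:5](=[CH2:2])[O-:6].C[C:8]#[C:4]C(F)F>>CC[N:5]1[CH2:2][C:4](C(F)F)=[C:8](C)[O:6]1`. In the nitrone `[CH2:2]=[N+:5]([O-:6])CC` you find C2, a methylene end, double-bonded to N5, and N5 also carries an ethyl group and O6. In the alkyne `C[C:8]#[C:4]C(F)F` the triple bond joins C8, which bears a methyl group, to C4, which bears the group we are going to vary.

What happens in all four members? C2-C4 forms and O6-C8 forms, and the reacting atoms form a ring of five atoms at the transition state. In the product `CC[N:5]1[CH2:2][C:4](C(F)F)=[C:8](C)[O:6]1` you see C2-N5 as a single bond and C4-C8 as a double bond.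

What differs? Only the group on C4. Beside the difluoromethyl alkyne you have the partners `C[C:8]#[C:4]c1ccco1`, `C[C:8]#[C:4]CC#N` and `C[C:8]#[C:4]c1ncco1`. You can sort these into two pairs. In the difluoromethyl member and the cyanomethyl member, C4 is bonded to a saturated carbon. That carbon carries two fluorines in the difluoromethyl group and a cyano group in the cyanomethyl group. In the 2-furyl member and the oxazol-2-yl member, C4 is bonded directly to a carbon of a five-membered ring, and that ring carbon has the ring oxygen next to it. In the oxazol-2-yl ring the same carbon also has a nitrogen next to it.

What would you predict from this alone? The forecaster reasoned that the nitrone should act mainly as a nucleophilic dipole. It reasoned that anything lowering the alkyne's empty orbital would then speed the reaction. The forecaster thought that a conjugating ring on C4 would do this far better than a saturated carbon with a remote acceptor. The forecaster expected that the oxazol-2-yl group would give the lowest barrier because it should be both conjugated and electron-poor through its ring nitrogen. The forecaster expected that the 2-furyl group would come second through delocalization over its ring. The forecaster judged that the difluoromethyl group would sit third because it should withdraw inductively with no conjugation. The forecaster expected that the cyanomethyl group would give the highest barrier because it should behave nearly like a plain alkyl group.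

A word on the energies: here the level is ωB97M-V/def2-TZVP//B3LYP-D3(BJ)/def2-SVP in the gas phase, energies are told in electronic energy and a barrier is measured from the complex of the two partners, save where something else is named. Now the barriers themselves. The blind forecast that the barriers would rise in the order the oxazol-2-yl member, the 2-furyl member, the difluoromethyl member and the cyanomethyl member does not hold: in rising order of the barrier in electronic energy above the complex of the two partners at ωB97M-V/def2-TZVP//B3LYP-D3(BJ)/def2-SVP in the gas phase: the difluoromethyl member, 16.4 kcal/mol, and the oxazol-2-yl member, 16.7 kcal/mol, about the same; the 2-furyl member, 18.0 kcal/mol; the cyanomethyl member, 20.3 kcal/mol. The four members span a range of 3.9 kcal/mol between the lowest and the highest value of the barrier in electronic energy above the complex of the two partners at ωB97M-V/def2-TZVP//B3LYP-D3(BJ)/def2-SVP in the gas phase in the series.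

Let us go to the saddle point and ask one thing at a time. How far apart are C2 and C4 there? The calculation finds a C2-C4 distance of 2.19 Å at the transition state of the difluoromethyl member and a C2-C4 distance of 2.18 Å at the transition state of the oxazol-2-yl member. Beside these stand a C2-C4 distance of 2.21 Å at the transition state of the 2-furyl member and a C2-C4 distance of 2.16 Å at the transition state of the cyanomethyl member.

Now the electronic side: charges are IAO charges and bond orders are Wiberg bond orders in the IAO basis, at B3LYP-D3(BJ)/def2-SVP. Where on the path does the saddle point sit? The transition state is early in all four members. And how do the two new bonds compare? At the transition state of the difluoromethyl member, C2-C4 and O6-C8 are about equally far along. C2-C4 and O6-C8 are about equally far along at the transition state of the 2-furyl member, and at the transition state of the oxazol-2-yl member, C2-C4 and O6-C8 are about equally far along. C2-C4 has covered 36% of the way to its product bond order at the transition state of the cyanomethyl member, while O6-C8 has covered 29% of the way to its product bond order.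

What charges do the two alkyne carbons C4 and C8 carry at the saddle point? The calculation puts a charge of -0.17 e on C4 at the transition state of the difluoromethyl member beside a charge of 0.07 e on C8. Next comes a charge of -0.14 e on C4 at the transition state of the 2-furyl member with a charge of 0.04 e on C8. Then you read a charge of -0.13 e on C4 at the transition state of the cyanomethyl member and a charge of 0.04 e on C8. The remaining pair is a charge of -0.15 e on C4 at the transition state of the oxazol-2-yl member and a charge of 0.06 e on C8.

Now take the whole step. In rising order of the reaction energy in electronic energy between the minima at the two ends of the path at ωB97M-V/def2-TZVP//B3LYP-D3(BJ)/def2-SVP in the gas phase: the oxazol-2-yl member, -47.8 kcal/mol, and the difluoromethyl member, -47.2 kcal/mol, about the same; the 2-furyl member, -44.8 kcal/mol, and the cyanomethyl member, -44.2 kcal/mol, about the same. Does the reaction energy go along with the barrier here?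

Among the four members, in every pair that differs in both, the lower barrier in electronic energy above the complex of the two partners at ωB97M-V/def2-TZVP//B3LYP-D3(BJ)/def2-SVP in the gas phase goes with the lower reaction energy between the minima at the two ends of the path; in one further pair the barrier differs though the reaction energy does not.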